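How high is the barrier in `C/[N+:4]([CH2-:1])=[CH:3]/[C:2](C)=O.COC[C:6]#[CH:9]>>COC[C:6]1=[CH:9][C@@H:3]([C:2](C)=O)[N:4](C)[CH2:1]1`, and what does its transition state look like?

The forecaster thought of the bare methylene end C1 as the more nucleophilic end of the ylide, probably mistakenly, since in an acetyl-stabilised ylide that is usually the enolate-like carbon, here C3. Before we follow that thought, let us read the drawing together. The step drawn here, read from left to right, is a 1,3-dipolar cycloaddition of an azomethine ylide to an alkyne. Partner A is `[CH2-:1]/[N+:4](C)=[CH:3]\[C:2](C)=O`, which bears C1, C2, C3 and N4, and partner B is `[CH:9]#[C:6]COC`, which bears C6 and C9. In partner A, C1 is a methylene end joined to N4, and C3 is the carbon double-bonded to N4 that carries the acetyl group. In partner B, C6 carries the methoxymethyl group and C9 is the terminal alkyne carbon. Two bonds form, C1-C6 and C3-C9. The triple bond C9-C6 drops to a double bond, and the double bond C3-N4 drops to a single bond. The product holds a five-membered ring.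

Now back to the forecaster. It reasoned that C1 would carry the larger share of the negative charge, which is probably mistaken, as the acetyl group draws that charge towards C3 and the carbonyl oxygen. On the forecaster's view, C1 should attack C6, the carbon where that charge could best be accepted. On the same view, the acetyl group on C3 should withdraw density and leave that end less nucleophilic. The forecaster therefore expected C1-C6 to be noticeably shorter than C3-C9 at the transition state. For the height of the climb, the forecaster reasoned that the alkyne was essentially unactivated. The acetyl group should also blunt the reactivity of the ylide. The forecaster judged the transition state to be early, with both forming bonds still long and the alkyne hardly bent. A strongly exothermic ring formation should go with that.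

Now let us see what the calculation gives, starting with the climb. Unless something else is named, an energy here is an electronic energy at ωB97M-V/def2-TZVP on geometries from B3LYP-D3(BJ)/def2-SVP in the gas phase and a barrier is counted from the complex of the two partners. For this step the calculation arrives at a barrier that comes to 10.1 kcal/mol in electronic energy above the complex of the two partners at ωB97M-V/def2-TZVP//B3LYP-D3(BJ)/def2-SVP in the gas phase. The blind forecast of 14.0 kcal/mol for the barrier in electronic energy above the complex of the two partners at ωB97M-V/def2-TZVP//B3LYP-D3(BJ)/def2-SVP in the gas phase turned out 3.9 kcal/mol too high. The whole step comes with a reaction energy that comes to -64.3 kcal/mol in electronic energy between the minima at the two ends of the path at ωB97M-V/def2-TZVP//B3LYP-D3(BJ)/def2-SVP in the gas phase.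

You may ask what the climb is made of. Each partner pays for reaching its geometry at the saddle point: the electronic distortion energy of partner A at B3LYP-D3(BJ)/def2-SVP in the gas phase, 8.9 kcal/mol, and that of partner B, 8.0 kcal/mol, are about the same. Set against this stands an electronic interaction energy of -15.1 kcal/mol between the two distorted partners at the transition state at B3LYP-D3(BJ)/def2-SVP in the gas phase.

Next come the two forming bonds, one at a time. Take the bond from C3 to C9. The optimised structure has a C3-C9 distance of 2.48 Å at the transition state. The forecast of 2.40 Å for C3-C9 turned out 0.08 Å too short, which counts as a hit. The finished ring has a C3-C9 distance of 1.51 Å at the product end of the path.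

Turn now to the bond from C1 to C6. Here the saddle point shows a C1-C6 distance of 2.31 Å at the transition state. The forecast of 2.24 Å for C1-C6 turned out 0.07 Å too short, which counts as a hit. In the product this bond stands at a C1-C6 distance of 1.51 Å at the product end of the path.

Lengths are one measure, and bond orders are another. By bond order is meant the Wiberg bond order in the IAO basis, by charge the IAO charge, at B3LYP-D3(BJ)/def2-SVP. For the forming bonds the computed structure carries C3-C9 with a bond order of 0.21 at the transition state and C1-C6 with a bond order of 0.27. Beside them stand C9-C6 with a bond order of 2.57, C3-C2 with a bond order of 1.15 and C1-N4 with a bond order of 1.38. Charge moves between the partners as well: partner A has given up 0.10 e of charge at the transition state, and partner B has taken up 0.10 e of charge at the transition state.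

That leaves the look of the transition state, your second question. Along the path the bonds change in one stage. C3-C9 has made 21% of its change in bond order at the transition state, and C1-C6 has made 26% of its change in bond order. On average the two forming bonds stand at 24% of their change in bond order. The blind forecast that the transition state would be early holds: the saddle point is early.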